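`Fc1ccc([N:2]=[N+:5]=[N-:4])cc1.CC(=O)O[CH:9]=[CH2:6]`

Five atoms make the ring I have to watch: N2, N5, N4, C9 and C6. I write the step down as drawn: `Fc1ccc([N:2]=[N+:5]=[N-:4])cc1.CC(=O)O[CH:9]=[CH2:6]>>CC(=O)O[C@H:9]1[N:4]=[N:5][N:2](c2ccc(F)cc2)[CH2:6]1`. As drawn, from left to right, this step is a 1,3-dipolar cycloaddition of an azide to an alkene.

Now I read the left side. The azide chain runs N2, N5, N4. N2 carries the fluorophenyl ring. N5 is the middle nitrogen and has the formal plus charge. N4 is the terminal nitrogen and has the formal minus charge. The other partner is the alkene. C9 carries the ester oxygen and one hydrogen. C6 is the methylene end, with two hydrogens.

Now the right side. N2 is joined to C6. N4 is joined to C9. Two bonds form: N2-C6 and N4-C9. N2-N5 drops to a single bond. C6-C9 drops to a single bond. The drawn product holds a five-membered ring. That ring carries the ester group on C9 and the fluorophenyl group on N2. That much I can read off the drawing. The rest stays open, and I take it one question at a time.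

I fix my terms now. The setting, unless another is named: electronic energy, B3LYP-D3(BJ)/def2-SVP, the gas phase, with a barrier measured from the complex of the two partners. Bond orders are Wiberg bond orders in the IAO basis.

I start along the path from the reactant end. The atoms to look at are N2 and C6, and N4 and C9. In the calculation, 24% into the stretch of the path in which the bonds change, the electronic energy at B3LYP-D3(BJ)/def2-SVP in the gas phase stands at 17.0 kcal/mol above the complex of the two partners; N2-C6 is 2.31 Å long (bond order 0.15), N4-C9 is 2.34 Å long (0.15).

Where does the transition state lie? The transition state lies at 44% of the stretch of the path in which the bonds change. How high is the climb to it? The calculation gives a 20.6 kcal/mol barrier in electronic energy above the complex of the two partners at B3LYP-D3(BJ)/def2-SVP in the gas phase. The same saddle point carries a 23.8 kcal/mol barrier in electronic energy above the complex of the two partners at ωB97M-V/def2-TZVP//B3LYP-D3(BJ)/def2-SVP in the gas phase.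

How far have the two forming bonds come at that saddle point? The two forming bonds have made 36% of their change in bond order at the transition state, on average: by that measure (under 40% early, over 60% late) it is early; where it lies on the way, in per cent of the stretch, is another measure.

Do N4-C9 and N2-C6 change together, or one after the other? Along the path N4-C9 and N2-C6 change together. The path has a single stage.

I go on to N2 and C6 once more, and to N4 and C9. 73% into the stretch of the path in which the bonds change, the electronic energy at B3LYP-D3(BJ)/def2-SVP in the gas phase stands at 8.8 kcal/mol above the complex of the two partners; N2-C6 is 1.83 Å long (bond order 0.71), N4-C9 is 1.81 Å long (0.73). In the calculation, from the point at 73% of that stretch the energy has 30.6 kcal/mol yet to fall to the minimum at the product end of the path. The step as a whole comes to a -21.8 kcal/mol reaction energy in electronic energy between the minima at the two ends of the path at B3LYP-D3(BJ)/def2-SVP in the gas phase.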